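On seeing `FC(F)[C:5]#[N+:6][S-:3].c1coc([C:8]2=[CH:7]CCC2)n1>>FC(F)[C:5]1=[N:6][S:3][C@H:7]2CCC[C@@:8]12c1ncco1`, the forecaster thought of a sulfur-tipped dipole meeting the double bond of a ring. As drawn, from left to right, this step is a 1,3-dipolar cycloaddition of a nitrile sulfide to an alkene. Partner A is `FC(F)[C:5]#[N+:6][S-:3]`, which bears S3, C5 and N6, and partner B is `[CH:7]1=[C:8](c2ncco2)CCC1`, which bears C7 and C8.

What do the structures themselves say? C5 bears the difluoromethyl group and is drawn triply bonded to N6, which carries S3. C8 bears the oxazolyl group and is double-bonded to C7, a ring methine carbon. Both C5-C8 and S3-C7 are new bonds. C8-C7 drops to a single bond, and C5-N6 is drawn as a double bond on the right. The product holds a five-membered ring with sulfur and nitrogen side by side, fused to the cyclopentane.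

How hard should the addition be? The forecaster reasoned that the dipole was high in energy and that its soft sulfur end should react readily. It reasoned that the difluoromethyl group on C5 would make that carbon electrophilic. The forecaster judged that the ring fusion and the new quaternary centre at C8 should push the barrier up somewhat. The forecaster guessed a figure for the barrier from these points.

How long should the forming bonds be at the transition state? The forecaster expected S3-C7 to be the longer in absolute terms, since sulfur's soft orbitals should begin to overlap at large separation. It expected C5-C8 to be the shorter of the pair and hampered by the quaternary carbon at C8.

Where on the path should the transition state lie? The forecaster reasoned that an energetic dipole and a strongly exothermic step should leave little progress along the forming bonds, and that the transition state should come early.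

Now to the climb itself. Unless something else is named, an energy here is an electronic energy at ωB97M-V/def2-TZVP on geometries from B3LYP-D3(BJ)/def2-SVP in the gas phase, and a barrier is counted from the separated molecules. With the saddle point and the minima on both sides kept as optimised at B3LYP-D3(BJ)/def2-SVP, the barrier in electronic energy above the separated molecules in the gas phase comes to 3.2 kcal/mol at M06-2X/6-31G(d), 2.5 kcal/mol at ωB97X-D/def2-SVP, 6.7 kcal/mol at ωB97X-D/def2-TZVP and 3.8 kcal/mol at ωB97M-V/def2-TZVP. The blind forecast of 11.0 kcal/mol for the barrier in electronic energy above the separated molecules at ωB97M-V/def2-TZVP//B3LYP-D3(BJ)/def2-SVP in the gas phase lies 7.2 kcal/mol over the calculated value.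

What separates the two ends of the step? The calculation has a reaction energy of -58.3 kcal/mol in electronic energy between the separate, relaxed molecules of the two sides at ωB97M-V/def2-TZVP//B3LYP-D3(BJ)/def2-SVP in the gas phase.

What does the saddle point cost each molecule? The electronic distortion energy of partner A at B3LYP-D3(BJ)/def2-SVP in the gas phase, 15.5 kcal/mol, is larger than that of partner B, 6.8 kcal/mol. Against that stands an electronic interaction energy of -23.2 kcal/mol between the two distorted partners at the transition state at B3LYP-D3(BJ)/def2-SVP in the gas phase.

Which pair of frontier orbitals lies closer? The gap from the HOMO of partner B to the LUMO of partner A at B3LYP-D3(BJ)/def2-SVP, 4.6 eV, is smaller than the gap from the HOMO of partner A to the LUMO of partner B at B3LYP-D3(BJ)/def2-SVP, 5.6 eV.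

What kind of point is the top of the climb? The saddle has a single imaginary frequency of 348i cm-1, and along the path the bonds change in one stage.

How long are the forming bonds there? The optimised structure has a C5-C8 distance of 2.26 Å at the transition state. The forecast of 2.30 Å for C5-C8 is 0.04 Å longer than the calculated value and counts as a hit. The sulfur end stands at an S3-C7 distance of 2.68 Å. The forecast of 2.45 Å for S3-C7 is 0.23 Å shorter than the calculated value. The path ends with a C5-C8 distance of 1.54 Å at the product end of the path and an S3-C7 distance of 1.86 Å.

How far have the bonds come at the saddle point? The charges are IAO charges and the bond orders are of Wiberg's kind, in the IAO basis, at B3LYP-D3(BJ)/def2-SVP. The forming pair shows a bond order of 0.26 for C5-C8 at the transition state and a bond order of 0.29 for S3-C7. The bonds already present stand at a bond order of 2.18 for C5-N6 and a bond order of 1.49 for C8-C7. On S3 the path starts from a charge of -0.06 e on S3 at the reactant end of the path and reaches a charge of 0.06 e on S3 at the transition state. C5-C8 has made 28% of its change in bond order, and S3-C7 has made 30% of its change in bond order. The two forming bonds have made 29% of their change in bond order on average. Set side by side, at the transition state, S3-C7 and C5-C8 are about equally far along, with a synchronicity of 0.96 at the transition state.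

The blind forecast that the transition state would be early holds: the transition state is early.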